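`C[N+:1](=[CH2:5])[N-:2]C(=O)C(F)(F)F.FC(F)(F)C[C:6]#[CH:9]>>C[N:1]1[CH2:5][C:6](CC(F)(F)F)=[CH:9][N:2]1C(=O)C(F)(F)F`

`C[N+:1](=[CH2:5])[N-:2]C(=O)C(F)(F)F.FC(F)(F)OC[C:6]#[CH:9]>>C[N:1]1[CH2:5][C:6](COC(F)(F)F)=[CH:9][N:2]1C(=O)C(F)(F)F`

The two reactions drawn here belong to one class: read from left to right, each is a 1,3-dipolar cycloaddition of an azomethine imine to an alkyne.

The same azomethine imine reacts in both. The atoms C5, N1 and N2 form its three-atom unit: C5 is a methylene carbon joined by a double bond to N1, which bears a methyl group and a formal positive charge, and N2 bears a formal negative charge and a trifluoroacetyl group. The partner in each reaction is a terminal alkyne with the triple bond C6-C9, in which C9 carries hydrogen and C6 carries a methylene side chain. The changes at the reacting atoms are common to both reactions. C5-C6 forms and N2-C9 forms. C5-N1 drops to a single bond, and C6-C9 goes from a triple to a double bond. No bond breaks as drawn.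

The two reactions differ at the end of the side chain. In the trifluoromethyl member the methylene carbon on C6 bears a trifluoromethyl group; in the trifluoromethoxy member it bears a trifluoromethoxy group, attached through its oxygen. The changed group stands on no reacting atom: the methylene carbon lies between it and C6.

Each product is neutral and holds a five-membered ring with two adjacent nitrogen atoms. The ring runs from N1 through C5, C6, C9 and N2 back to N1, with the side chain on C6.

The barriers are given in electronic energy, in the gas phase; two barriers that lie 1.0 kcal/mol or less apart count as too close to call; one set of geometries, from B3LYP-D3(BJ)/def2-SVP, serves both levels; the zero of both barriers is the separated molecules.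

At B3LYP/def2-SVP the calculation gives 13.9 kcal/mol for the trifluoromethyl member and 11.4 kcal/mol for the trifluoromethoxy member; between the two lies a gap of 2.5 kcal/mol, the trifluoromethoxy member being the lower.

The barriers at B3LYP-D3(BJ)/def2-SVP are 5.6 kcal/mol for the trifluoromethyl member and 2.9 kcal/mol for the trifluoromethoxy member; between the two lies a gap of 2.7 kcal/mol, the trifluoromethoxy member being the lower.

Between B3LYP/def2-SVP and B3LYP-D3(BJ)/def2-SVP the two barriers move by -8.3 kcal/mol (the trifluoromethyl member) and -8.5 kcal/mol (the trifluoromethoxy member); the gap, the trifluoromethoxy member's barrier less the trifluoromethyl member's, goes from -2.5 kcal/mol to -2.7 kcal/mol: a move of 0.2 kcal/mol.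

Among 150 counted pairs that 171 reactions of the class form, the sizes of the moves have these medians: 8.2 kcal/mol for a barrier, 0.5 kcal/mol for a gap; for eight of ten gaps the move is 1.1 kcal/mol or less; the order that is called at B3LYP/def2-SVP, in 103 pairs, stands at B3LYP-D3(BJ)/def2-SVP in 94, is turned round in 1 and is too close to call in 8; the class's count takes in this pair too.

Turning to a further pair of the class, the gap at B3LYP-D3(BJ)/def2-SVP is usually found within 1.1 kcal/mol of the gap at B3LYP/def2-SVP; against a gap's 0.5 kcal/mol, a barrier's own median move is 8.2 kcal/mol: twice as much or more; these numbers are on the change of level alone, not on how true either level is.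

This pair's own move of the gap, 0.2 kcal/mol, lies within the 1.1 kcal/mol that covers eight cases of ten; the pair's order holds: the trifluoromethoxy member has the lower barrier at B3LYP/def2-SVP and at B3LYP-D3(BJ)/def2-SVP.

How often such an estimate holds was counted on some computed cases of the class; for further cases it may hold less often.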